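`C=CC[N:8]=[N+:5]=[N-:7].COCC[C:6]#[CH:4]`

What does exchanging the methoxymethyl group for the methoxycarbonyloxy group do to the cycloaddition of allyl azide with a terminal alkyne?

Both reactions start from the same azide, `C=CC[N:8]=[N+:5]=[N-:7]`, and close the same ring. In the azide, N8 carries the allyl group, N5 stands in the middle and N7 is the end of the chain. In each alkyne, C4 carries the hydrogen and C6 carries a methylene. N8-C4 forms and N7-C6 forms, as the methoxymethyl member draws it: `C=CC[N:8]=[N+:5]=[N-:7].COCC[C:6]#[CH:4]>>C=CC[n:8]1[n:5][n:7][c:6](CCOC)[cH:4]1`. The product is a triazole, a ring of five atoms. Its ring runs N8, N5, N7, C6, C4.

The alkynes differ in what hangs on that methylene: the methoxymethyl member starts from `[CH:4]#[C:6]CCOC`, the methoxycarbonyloxy member from `[CH:4]#[C:6]COC(=O)OC`. The methylene on C6 is bonded to a second methylene in the one and to an oxygen in the other. The changed group therefore sits on no reacting atom but on a neighbour of one: the methylene stands between it and C6.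

Does a change at that position reach the barrier? Does it touch the new bond at C6, or the one at C4? Where does each reaction end?

Energies are given in electronic energy at ωB97M-V/def2-TZVP//B3LYP-D3(BJ)/def2-SVP in the gas phase, unless something else is named, and a barrier is counted from the separated molecules. In the calculation, from the methoxymethyl member to the methoxycarbonyloxy member the barrier in electronic energy above the separated molecules at ωB97M-V/def2-TZVP//B3LYP-D3(BJ)/def2-SVP in the gas phase goes down by 3.8 kcal/mol, from 20.8 kcal/mol to 17.0 kcal/mol.

Now to the transition state of each member. By bond order is meant the Wiberg bond order in the IAO basis, by charge the IAO charge, at B3LYP-D3(BJ)/def2-SVP. The changed group hangs on the side of C6. The bond to ask about next is N7-C6, and then its partner N8-C4 at the other alkyne carbon. How far has each come? At the transition state of the methoxymethyl member, N8-C4 and N7-C6 are about equally far along. N8-C4 and N7-C6 are about equally far along at the transition state of the methoxycarbonyloxy member. Setting the two side by side, the two members are about the same in the share of its change in bond order that N8-C4 has made, the share of its change in bond order that N7-C6 has made, the charge on N8, the charge on N7 and the charge on C4, all at the transition state.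

That leaves C6 itself, the alkyne carbon bonded to the methylene. The calculation finds C6 with a charge of -0.04 e at the transition state of the methoxymethyl member, beside C6 with a charge of -0.06 e at the transition state of the methoxycarbonyloxy member. And the position of the saddle point along the path? Here the transition state is early in both members.

The path ends in `C=CCn1cc(CCOC)nn1` for the one member and in `C=CCn1cc(COC(=O)OC)nn1` for the other. The reaction energy in electronic energy between the separate, relaxed molecules of the two sides at ωB97M-V/def2-TZVP//B3LYP-D3(BJ)/def2-SVP in the gas phase for the methoxymethyl member, -75.9 kcal/mol, is higher than that for the methoxycarbonyloxy member, -79.1 kcal/mol.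

One pair of barriers remains. The barrier in electronic energy above the separated molecules at B3LYP-D3(BJ)/def2-SVP in the gas phase for the methoxymethyl member, 14.5 kcal/mol, is higher than that for the methoxycarbonyloxy member, 11.1 kcal/mol.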